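Exam question: describe, bond by bond, the step `C/[CH:3]=[CH:1]/CC#N.Fc1cc(F)cc([C:8](=[O:2])[O:7][OH:10])c1>>C[C@@H:3]1[C@@H:1](CC#N)[O:10]1.Fc1cc(F)cc([C:8]([OH:2])=[O:7])c1`.

The step drawn here, read from left to right, is an epoxidation of an alkene by a peracid (the Prilezhaev reaction).

Answer. C1 and C3 are the two carbons of the double bond of `C/[CH:3]=[CH:1]/CC#N`. C3 carries a methyl group. C1 carries a methylene group, and the cyano group sits on that methylene group. In `[O:2]=[C:8]([O:7][OH:10])c1cc(F)cc(F)c1`, O10 is the outer oxygen of the peroxy chain and bears H10. O7 joins O10 to the carbonyl carbon C8, O2 is the carbonyl oxygen on C8, and C8 also bears a benzene ring with a fluorine atom at each of the two meta positions.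

Comparing the two sides of the drawing gives the list of bonds. C3-O10 forms and C1-O10 forms. O10-O7 breaks and O10-H10 breaks. H10-O2 forms, so H10 passes from O10 to O2. C3-C1 drops to a single bond, C8-O2 drops to a single bond, and O7-C8 rises to a double bond. The drawn products are `C[C@H:3]1[O:10][C@@H:1]1CC#N`, with its three-membered ring, and the acid `[O:7]=[C:8]([OH:2])c1cc(F)cc(F)c1`. In that acid, O2 bears the former H10 and O7 is the carbonyl oxygen.

What follows is electronic energy at B3LYP-D3(BJ)/def2-SVP in the gas phase wherever nothing else is named, with each barrier counted from the complex of the two partners. Likewise, the bond orders are of Wiberg's kind, in the IAO basis and the charges are IAO charges. The atoms to follow along the path are O10, C1, C3 and H10.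

Where does the transition state lie? The transition state is reached at 39% of the stretch of the path in which the bonds change. Judged by how far the bond changes have come at the transition state, 27% on average (under 40% early, over 60% late), the transition state is early; the per cent of the stretch says where it lies on the way, which is another measure. In the calculation, with the eye on the bonds around O10, 39% into the stretch of the path in which the bonds change, the electronic energy at B3LYP-D3(BJ)/def2-SVP in the gas phase stands at 17.0 kcal/mol above the complex of the two partners; C3-O10 is 2.14 Å long (bond order 0.27), C1-O10 is 2.04 Å long (0.32), H10-O2 is 1.60 Å long (0.16), O10-H10 is 1.01 Å long (0.70), O10-O7 is 1.83 Å long (0.52).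

Which of the two bonds that break at O10 has come further at this saddle point? At the transition state, O10-H10 is less advanced than O10-O7. And how do C1-O10 and H10-O2 stand there? C1-O10 is further along than H10-O2 at the transition state.

How high is the barrier? The calculation finds a barrier in electronic energy above the complex of the two partners at B3LYP-D3(BJ)/def2-SVP in the gas phase that comes to 17.0 kcal/mol. Beside it stands a barrier in electronic energy above the complex of the two partners at ωB97M-V/def2-TZVP//B3LYP-D3(BJ)/def2-SVP in the gas phase that comes to 25.7 kcal/mol.

Do the bonds change together or one after the other? Along the path O10-O7 changes before O10-H10, and along the path C1-O10 changes before H10-O2. For H10, along the path H10-O2 and O10-H10 change together. The path runs in one stage. At O10, O10-O7 reaches half of its change at 42% of the stretch of the path in which the bonds change, C1-O10 reaches half of its change at 53% of that stretch and C3-O10 reaches half of its change at 59% of that stretch.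

The atom to look at now is H10, with its bonds to O10 and O2; in the calculation, 72% into the stretch of the path in which the bonds change, the electronic energy at B3LYP-D3(BJ)/def2-SVP in the gas phase stands at 5.1 kcal/mol above the complex of the two partners; C3-O10 is 1.85 Å long (bond order 0.58), C1-O10 is 1.72 Å long (0.69), H10-O2 is 1.46 Å long (0.29), O10-H10 is 1.11 Å long (0.57), O10-O7 is 2.12 Å long (0.15).

From the point at 72% of that stretch the energy has 64.4 kcal/mol yet to fall to the minimum at the product end of the path. The step has a -59.3 kcal/mol reaction energy in electronic energy between the minima at the two ends of the path at B3LYP-D3(BJ)/def2-SVP in the gas phase.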